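I begin with what is drawn. The reactant is `[H]/N=[C:8]1/C[C:2]1(N)[N:7](O)[O:9]C`. It holds a ring of three carbons. C8 is one of them, and it bears an imine nitrogen outside the ring. C2 is its ring neighbour. C2 carries an amino group and N7. N7 in turn carries a hydroxyl group and O9, and O9 bears a methyl group. The third ring carbon is a methylene group between C8 and C2.

Now the product, `[H]/N=[C:8](/C/[C:2](N)=[N:7]\O)[O:9]C`. The ring is gone. I compare the two drawings bond by bond. C8-C2 breaks. O9-N7 breaks. C8-O9 forms, so the methoxy group sits on the imine carbon in the product. C2-N7 rises to a double bond, with the hydroxyl group kept on N7. The methylene group keeps both of its neighbours, so the product is an open chain. The four reacting atoms C8, C2, N7 and O9 form a ring of four atoms at the saddle point. I commit to that list and go on.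

What would one expect from the drawings alone? The forecaster reasoned that the amino group and N7 could each lend a lone pair to C2 as the ring bond loosens. It reasoned that positive character on C2 would be supported that way. The forecaster thought that C8 could carry negative character next to its imine nitrogen. The forecaster concluded that the ring bond could stretch long before O9 needed to bind to C8, so C8-C2 was expected to be further along than C8-O9. For the barrier, the forecaster argued that the opening of the small ring and the help of the two nitrogens on C2 should keep it down. It thought that bringing O9 over to C8 and breaking a sigma bond would keep it clearly above nothing.

Now the geometry of the saddle point. The calculation gives 1.66 Å for C8-C2 and 2.02 Å for O9-N7 and 2.06 Å for C8-O9 at the transition state. On the ring bond: the forecast of 2.15 Å for C8-C2 is 0.49 Å longer than the calculated value. On the new carbon-oxygen contact: the forecast of 2.00 Å for C8-O9 is 0.06 Å shorter than the calculated value and counts as a hit.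

Lengths alone do not tell me how far each bond has changed. I need bond orders, and a convention for them: by bond order is meant the Wiberg bond order in the IAO basis, by charge the IAO charge, at B3LYP-D3(BJ)/def2-SVP on the data set's geometries. The calculation gives a bond order of 0.62 for C8-C2 at the transition state, and a bond order of 0.41 for O9-N7. For the carbon-oxygen contact it gives a bond order of 0.29 for C8-O9. The carbon-nitrogen bond of the four-atom ring shows a bond order of 1.22 for C2-N7.

How far has each come? On the ring bond, C8-C2 has made 32% of its change in bond order. On the nitrogen-oxygen bond, O9-N7 has made 57% of its change in bond order. On the carbon-oxygen bond, C8-O9 has made 26% of its change in bond order. For the two bonds at O9 the calculation decides: at the transition state, C8-O9 is less advanced than O9-N7. On the ring bond against the new bond: the blind forecast that C8-C2 would be further along than C8-O9 at the transition state has the numbers leaning for it: they put C8-C2 ahead, though not by enough on every measure for a firm call.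

Where does the saddle point stand between the two sides? On average the three forming and breaking bonds stand at 38% of their change in bond order at the transition state. The transition state is early.

Where does the charge sit on the shifting oxygen and its two partners? The calculation puts -0.47 e on O9 at the transition state, 0.29 e on C8 and 0.00 e on N7.

Only now the energies. My convention: barriers are counted from the reactant as the data set optimised it on its own; unless something else is named they are given in electronic energy, in the gas phase, at B3LYP-D3/TZVP. Bond orders and charges are ours, at B3LYP-D3(BJ)/def2-SVP on the geometries of the RGD1 data set; the energies are that set's own, at B3LYP-D3/TZVP; the set assigned the saddle point to this reaction with a trained classifier, and it reports no path followed from it at a DFT level. The data set lists this step in the opposite direction: the side told here as the reactant is the one that it lists as the product, and the barrier told here is counted from the data set's own energies of the saddle point and of that side.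

How high is the climb? The calculation gives a barrier of 41.3 kcal/mol in electronic energy at B3LYP-D3/TZVP in the gas phase (above the reactant as the data set optimised it on its own). On that height: the blind forecast of 25.0 kcal/mol for the barrier in electronic energy at B3LYP-D3/TZVP in the gas phase (above the reactant as the data set optimised it on its own) lies 16.3 kcal/mol under the calculated value.

How do the two sides compare? The calculation gives a -76.4 kcal/mol reaction energy in electronic energy at B3LYP-D3/TZVP in the gas phase (between the molecules of the two sides, each as the data set optimised it on its own). For the way back it gives a 117.7 kcal/mol reverse barrier in electronic energy at B3LYP-D3/TZVP in the gas phase (above the product as the data set optimised it on its own).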